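On seeing the structures, the forecaster thought of a cycloaddition in which a three-atom unit adds across one double bond of a cumulene. Partner A is `[H]/[N:9]=[N:7]/[C-:3]=[NH2+]`, which bears C3, N7 and N9, and partner B is `[NH:6]=[C:1]=O`, which bears C1 and N6. As drawn, the whole change is `[H]/[N:9]=[N:7]/[C-:3]=[NH2+].O=[C:1]=[NH:6]>>N[c:3]1[nH:6][c:1](=O)[nH:9][n:7]1`. Two bonds form, N6-C3 and N9-C1, and with N7 between C3 and N9 they close a ring of five atoms; the product `N[c:3]1[n:7][nH:9][c:1](=O)[nH:6]1` keeps the amino group on C3 and the carbonyl oxygen on C1.

The forecaster reasoned that partner A, drawn with separated formal charges, would lie high in energy and would react readily. It reasoned that C1, bonded to two heteroatoms, should be the most electrophilic atom present. The lone pair on N9 was expected to attack that carbon, so the forecaster pictured N9-C1 as the better developed of the two new bonds at the saddle point. For N6-C3 the forecaster assumed weaker overlap and a weaker electrostatic pull, and it thought that bonding there would only have begun. The product ring was expected to be very stable, so the forecaster judged that the addition should release much energy. From a reactive starting material and a strongly exothermic step the forecaster inferred that the transition state should be early, and that the barrier should be low.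

The geometry of the saddle point comes before any energy. In the optimised structure the reacting atoms form a ring of five atoms, and the stationary point carries a single imaginary frequency of 335i cm-1. Within that ring the contact between the diazene nitrogen and the isocyanate carbon appears as an N9-C1 distance of 1.75 Å at the transition state. For this bond, the forecast of 1.95 Å for N9-C1 is 0.20 Å longer than the calculated value. At the far end of the path the same pair of atoms settles at an N9-C1 distance of 1.38 Å at the product end of the path. The other closing contact, between the isocyanate nitrogen and the carbon of partner A, is found with an N6-C3 distance of 2.65 Å at the transition state. The forecast of 2.35 Å for N6-C3 is 0.30 Å shorter than the calculated value. In the finished ring the calculation leaves an N6-C3 distance of 1.38 Å at the product end of the path.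

How the motion across the saddle point is divided between the two contacts can be read from the imaginary mode: N9-C1 makes up 75% of the stretching of the two forming bonds in the imaginary mode, and N6-C3 makes up 25% of the stretching of the two forming bonds in the imaginary mode.

Distances alone do not say how much bonding exists, and a population analysis is needed for that. In what comes next, the bond orders are of Wiberg's kind, in the IAO basis and the charges are IAO charges, at B3LYP-D3(BJ)/def2-SVP. By that analysis, the bond order of N6-C3 at the transition state, 0.12, is smaller than that of N9-C1, 0.54. The bonds already present in the two molecules have responded as well: the computed structure has a bond order of 1.62 for N6-C1 at the transition state, a bond order of 1.40 for N9-N7 and a bond order of 1.88 for C3-N7. Expressed as progress, N9-C1 has made 46% of its change in bond order, whereas N6-C3 has made 10% of its change in bond order. The same analysis assigns a synchronicity of 0.37 at the transition state. As for the course of the whole path, the path runs in one stage, and along the path N6-C3 lags behind N9-C1.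

Charge moves between the molecules as they meet: partner A has given up 0.33 e of charge at the transition state, and partner B has taken up 0.33 e of charge at the transition state. On the attacking nitrogen the analysis finds N9 with a charge of -0.40 e at the reactant end of the path and N9 with a charge of -0.27 e at the transition state. The isocyanate nitrogen is described as N6 with a charge of -0.49 e at the reactant end of the path and N6 with a charge of -0.57 e at the transition state.

The position of the saddle point along the path can now be addressed. Over both new bonds, the two forming bonds have made 28% of their change in bond order on average. On this question the blind forecast that the transition state would be early holds: the saddle point is early.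

What remains is the height of the saddle point. As a convention, energies are given in electronic energy at ωB97M-V/def2-TZVP//B3LYP-D3(BJ)/def2-SVP in the gas phase, unless something else is named, and a barrier is counted from the separated molecules. The climb from partner A and partner B to the five-membered saddle point comes out as an 11.6 kcal/mol barrier in electronic energy above the separated molecules at ωB97M-V/def2-TZVP//B3LYP-D3(BJ)/def2-SVP in the gas phase. Set against that figure, the blind forecast of 7.0 kcal/mol for the barrier in electronic energy above the separated molecules at ωB97M-V/def2-TZVP//B3LYP-D3(BJ)/def2-SVP in the gas phase lies 4.6 kcal/mol under the calculated value.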